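In `C[C:9]1([CH:6]=O)C[CH:1]1[C:4]#N>>C[C:9]1=[CH:1]C1.N#[C:4][CH:6]=O`, C6-C4 forms, C9-C6 breaks and C1-C4 breaks. The class of this step gathers steps that start from one molecule, drawn from two public data sets and recomputed at one level, in each of which, as here, a carbon-carbon bond forms, two carbon-carbon bonds break and a carbon-carbon single bond becomes a double bond. For the class it counts which bonds change and which of them share an atom, nothing else in the molecule; no member has more than 10 non-hydrogen atoms. The reactant is a cyclopropane, its three ring atoms being C9, C1 and an unlabelled methylene carbon. The methylene carbon bears two hydrogens and is bonded to both C9 and C1. C9 carries a methyl group and a formyl group, whose carbon C6 bears one hydrogen and a double bond to oxygen. C1, the ring neighbour of C9, carries one hydrogen and a cyano group, whose carbon C4 bears a triple bond to nitrogen. The formyl and cyano groups stand on adjacent ring atoms. The step joins their two carbons. The ring bond C9-C1 rises to a double bond. At the saddle point the reacting atoms C9, C6, C4 and C1 form a ring of four atoms. Two molecules result. The first, `C[C:9]1=[CH:1]C1`, is a cyclopropene, new in it the double bond between C9 and C1, with the methyl group on C9 and one hydrogen on C1. The second, `N#[C:4][CH:6]=O`, is formyl cyanide, in which C6 bears hydrogen, oxygen and the cyano group through the new bond to C4. In this class one molecule passes through the saddle point; level, geometries and harmonic frequencies: B3LYP-D3(BJ)/def2-SVP; an ideal gas, 298.15 K, 1 atm; barriers count from the minimum at the reactant end of the path. Zero-point energy, thermal enthalpy and entropy all change on the way up; the first two changes, and minus the temperature times the third, make the electronic barrier a free energy of activation. In electronic energy the barrier is 96.2 kcal/mol, in free energy 92.8 kcal/mol: this step's correction comes to -3.4 kcal/mol. 406 steps counted for the class: a median correction of -2.1 kcal/mol, four in five between -3.5 kcal/mol and -1.0 kcal/mol; this step's correction lies inside that range. A margin of 1.4 kcal/mol around the electronic barrier less 2.1 kcal/mol took in at least four in five of these steps: keep it for a further step. What the median correction gives here, 94.1 kcal/mol, misses the computed 92.8 kcal/mol by 1.3 kcal/mol: inside the margin.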